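The reactant `N[C:6](=[O:1])C[C:9](=O)[OH:8]` carries two carbonyl groups joined through one methylene carbon. C6 is the carbon of the primary amide: it bears the amino group, the doubly bonded oxygen O1 and the methylene bridge. C9 is the carbon of the carboxylic acid: it bears its own carbonyl oxygen, the hydroxyl oxygen O8 and the other end of the same bridge. In the product `N[C:6]1([OH:8])C[C:9](=O)[O:1]1` the hydroxyl group stands on C6, and O1 links C6 to C9, so that a ring of four atoms is drawn from C6, the methylene carbon, C9 and O1. Reading the two structures against each other gives the list of changes. C6-O8 forms. C9-O1 forms. C9-O8 breaks. C6-O1 drops to a single bond. The reacting atoms C6, O1, C9 and O8 make up a ring of four atoms at the transition state.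

What would one expect from these structures alone? The forecaster reasoned that the amino group on C6 would make this carbon reluctant to accept O8. It thought that O8 would be a poor migrating group. The forecaster judged that the small ring of the product and the loss of the amide carbonyl system should make the step costly in energy, and it reasoned that the transition state should therefore lie late, near the product. A constrained array of four carbon and oxygen atoms was expected to give a very high barrier. On the sequence, the forecaster pictured O1 closing onto C9 while C9-O8 lengthened and cleaved, and it expected O8 to swing over to C6 only once it was loosened. The forecaster concluded that C9-O8 would change before C6-O8, and that the path would show two phases over a single transition state.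

Two conventions are needed for following the path: unless something else is named, an energy here is an electronic energy at B3LYP-D3(BJ)/def2-SVP in the gas phase, and a barrier is counted from the minimum at the reactant end of the path; and the charges are IAO charges and the bond orders are of Wiberg's kind, in the IAO basis.

The place to look on the way up is the old bond of the hydroxyl oxygen to C9, set against the two new contacts. In the calculation, 24% into the stretch of the path in which the bonds change, the electronic energy at B3LYP-D3(BJ)/def2-SVP in the gas phase stands at 54.0 kcal/mol above the minimum at the reactant end of the path; C6-O8 is 2.08 Å long (bond order 0.12), C9-O1 is 2.11 Å long (0.13), C9-O8 is 1.66 Å long (0.72).

How high is the top? The path culminates in a barrier of 78.0 kcal/mol in electronic energy above the minimum at the reactant end of the path at B3LYP-D3(BJ)/def2-SVP in the gas phase. A single-point energy on the same geometries yields a barrier of 76.1 kcal/mol in electronic energy above the minimum at the reactant end of the path at ωB97M-V/def2-TZVP//B3LYP-D3(BJ)/def2-SVP in the gas phase. As to the height, the blind forecast of 58.0 kcal/mol for the barrier in electronic energy above the minimum at the reactant end of the path at B3LYP-D3(BJ)/def2-SVP in the gas phase lies 20.0 kcal/mol under the calculated value. On where the summit lies among the bond changes: the blind forecast that the transition state would be late does not hold: judged by how far the bond changes have come, the transition state is central.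

Beyond the top, the same three distances are worth reading again, now with attention to where O8 belongs and to the closure of the ring by O1. On the product side, 74% into the stretch of the path in which the bonds change, the electronic energy at B3LYP-D3(BJ)/def2-SVP in the gas phase stands at 62.5 kcal/mol above the minimum at the reactant end of the path; C6-O8 is 1.52 Å long (bond order 0.80), C9-O1 is 1.66 Å long (0.70), C9-O8 is 2.19 Å long (0.09).

Do the bonds at C9 change in a definite sequence? For the two bonds at the acid carbon, the computed bond orders show that along the path C9-O1 lags behind C9-O8. Concerning the migrating hydroxyl oxygen and its two carbon partners, the blind forecast that C9-O8 would change before C6-O8 along the path has the numbers leaning its way: they put C9-O8 ahead, though not by enough on every measure for a firm call. The forecast that the path would run in two stages does not hold: along the path the bonds change in one stage.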